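`C[CH:5]=[N+:8]=[N-:3].CS[C:2]1=[CH:4]C(=O)C=CC1=O`

The ring in which the bonds change holds five atoms, C5, N8, N3, C4 and C2, and the step that closes it is drawn as `C[CH:5]=[N+:8]=[N-:3].CS[C:2]1=[CH:4]C(=O)C=CC1=O>>CS[C@@:2]12C(=O)C=CC(=O)[C@@H:4]1[N:3]=[N:8][C@@H:5]2C`. The step drawn here, read from left to right, is a 1,3-dipolar cycloaddition of a diazo compound to an alkene. What has to be known at the outset is what the structures themselves give. C5 carries a methyl group and a hydrogen and is bonded to N8, which bears the formal positive charge; N3, at the end of that chain, bears the formal negative charge. C2 carries the methylthio group, C4 carries a hydrogen, and both belong to a six-membered ring with two carbonyl groups. Two bonds form, C5-C2 and N3-C4, and C5-N8 and C2-C4 each drop to a single bond.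

The drawing is silent on what this change costs. How high is the barrier? And before that: high in which energy, and counted from where? One saddle point carries several numbers, all correct, and each has to be asked for by name. One convention comes in here: unless something else is named, barriers are counted from the separated molecules and given in electronic energy, in the gas phase, at ωB97M-V/def2-TZVP//B3LYP-D3(BJ)/def2-SVP. The bare electronic energy is the place to start, and there the calculation arrives at a barrier that comes to 5.9 kcal/mol above the separated molecules, in electronic energy at ωB97M-V/def2-TZVP//B3LYP-D3(BJ)/def2-SVP in the gas phase.

What do the vibrations of the molecules do to that figure? With the zero-point term in place, the step faces a barrier that comes to 7.4 kcal/mol above the separated molecules, in electronic energy with zero-point energy at ωB97M-V/def2-TZVP//B3LYP-D3(BJ)/def2-SVP in the gas phase. And with the thermal terms? Enthalpy brings a barrier that comes to 6.6 kcal/mol above the separated molecules, in enthalpy at ωB97M-V/def2-TZVP//B3LYP-D3(BJ)/def2-SVP in the gas phase.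

The free energy of activation is the difference in Gibbs free energy between the transition state and the separated reactants at a stated temperature and standard state, the quantity that enters the rate of a step. What does the step face on that scale? The calculation places it at a barrier that comes to 21.3 kcal/mol above the separated molecules, in free energy (harmonic, 1 atm) at ωB97M-V/def2-TZVP//B3LYP-D3(BJ)/def2-SVP in the gas phase. The barrier, counted from the separated molecules, rises by 15.4 kcal/mol when free energy (harmonic, 1 atm) takes the place of electronic energy at B3LYP-D3(BJ)/def2-SVP in the gas phase.

Does the handling of the low modes touch this figure? A separate treatment of those modes gives a barrier that comes to 21.3 kcal/mol above the separated molecules, in free energy (low modes after Grimme, 1 atm) at ωB97M-V/def2-TZVP//B3LYP-D3(BJ)/def2-SVP in the gas phase. One setting remains open, the standard state. Changing it brings a barrier that comes to 19.4 kcal/mol above the separated molecules, in free energy (harmonic, 1 M) at ωB97M-V/def2-TZVP//B3LYP-D3(BJ)/def2-SVP in the gas phase. The treatment of the low modes, on the same standard state, brings a barrier that comes to 19.4 kcal/mol above the separated molecules, in free energy (low modes after Grimme, 1 M) at ωB97M-V/def2-TZVP//B3LYP-D3(BJ)/def2-SVP in the gas phase.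

Where does the step lead? The step shows a -12.3 kcal/mol reaction energy between the minima at the two ends of the path, in electronic energy at B3LYP-D3(BJ)/def2-SVP in the gas phase. The step also shows a -24.2 kcal/mol reaction energy between the minima at the two ends of the path, in electronic energy at ωB97M-V/def2-TZVP//B3LYP-D3(BJ)/def2-SVP in the gas phase.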